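`F[c:3]1nc[cH:8][n:1][n:5]1.C[Si](C)(C)C[C:4]#[CH:2]`

Notes on this one, substituents first. Fluorine sits on C3 of the triazine `F[c:3]1nc[cH:8][n:1][n:5]1`, between N5 and the unlabelled ring nitrogen. C8, the other reacting ring carbon, bears only hydrogen and sits between N1 and an unlabelled ring carbon. The alkyne `[CH:2]#[C:4]C[Si](C)(C)C` has a hydrogen on its terminal carbon C2, and on C4 a methylene group that carries the trimethylsilyl group. The step as drawn: `F[c:3]1nc[cH:8][n:1][n:5]1.C[Si](C)(C)C[C:4]#[CH:2]>>C[Si](C)(C)C[c:4]1[c:3](F)nc[cH:8][cH:2]1.[N:1]#[N:5]`. As drawn, from left to right, this step is a Diels-Alder reaction of a triazine or pyridazine with an alkyne in which dinitrogen leaves in the same kinetic step. From the saddle point the path followed at this level leads down to the aromatic ring and dinitrogen and passes the bicyclic adduct's geometry without stopping at a minimum. Two new carbon-carbon bonds join the partners: C3-C4 forms and C8-C2 forms. On the triazine side C3-N5 breaks and N1-C8 breaks, and N1 and N5 leave the ring as dinitrogen. The new ring is a pyridine holding the one unlabelled nitrogen: C3 bears its fluorine next to that nitrogen, C4 bears the methylene group with its silicon, and C2 and C8 each bear a hydrogen. On geometries from B3LYP-D3(BJ)/def2-SVP throughout: electronic energies in the gas phase, with barriers from the separated molecules. This step's barrier is 26.7 kcal/mol at B3LYP/def2-SVP and 16.6 kcal/mol at B3LYP-D3(BJ)/def2-SVP: it moves by -10.1 kcal/mol. In its class 296 steps are computed alike, median move -10.0 kcal/mol; between -11.9 kcal/mol and -8.5 kcal/mol fall eight of ten moves: this step lies inside that span. For a next step computed alike, put the B3LYP-D3(BJ)/def2-SVP barrier at the B3LYP/def2-SVP barrier plus the class's median, allowance 1.9 kcal/mol: it held in eight of ten or more of these steps. Left as it stands, this step's 26.7 kcal/mol at B3LYP/def2-SVP lies 10.1 kcal/mol from its barrier at B3LYP-D3(BJ)/def2-SVP; with the median added the sum reads 16.7 kcal/mol and misses by 0.1 kcal/mol: within the allowance. This step is one of the 296 steps counted.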